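The question is which bonds change, between which named atoms, and what stands at the reacting atoms in the step `C[C:2]([CH3:1])=[C:6](C)[CH-:5][N+:7]#[C:10]c1ccc(F)cc1>>C[C:2](=[CH2:1])/[C:6](C)=[CH:5]\[N:7]=[CH:10]\c1ccc(F)cc1`.

C10, the atom that receives the hydrogen, carries a phenyl ring with fluorine para to it and has no hydrogen of its own in the reactant. Its neighbour N7 bears the formal positive charge, and C5, next to N7, bears the formal negative charge and one hydrogen. C1, the atom that gives up H1, is a methyl carbon on C2. C2 carries a further methyl group and stands in a double bond to C6, which carries a methyl group as well and is joined to C5.

The step drawn here, read from left to right, is a [1,6] shift of hydrogen from a methyl group, cis to the dipole on the far carbon of the vinyl group, to the nitrile carbon of a C-vinyl nitrile ylide, giving a 2-azatriene.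

H1-C10 forms and H1-C1 breaks: H1 passes from C1 to C10. C1-C2 rises to a double bond, which leaves C1 as a methylene end with two hydrogens. C2-C6 drops to a single bond, and C6-C5 rises to a double bond. The carbon-nitrogen triple bond of the ylide appears in the product as a double bond, with H1 and the aryl ring on its carbon. Both formal charges are gone in the azatriene, a neutral open chain of six atoms, C1, C2, C6, C5, N7 and C10, with three double bonds.

Every structure stays as optimised in the gas phase; a solvent model changes the energy alone; barriers are heights above the reactant at its lowest located minimum; barriers are told in electronic energy, at B3LYP-D3(BJ)/def2-SVP.

For this step the calculation gives a barrier of 12.8 kcal/mol in a conductor-like polarizable continuum model of acetonitrile and of 13.5 kcal/mol in the SMD (solvation model based on density) continuum model of acetonitrile: the change of model shifts the barrier by +0.7 kcal/mol.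

Taking the 166 counted steps of the class together, a median shift of +0.6 kcal/mol is found, and a span of +0.5 kcal/mol to +0.8 kcal/mol for eight of ten; this step, itself counted, lies within that span.

When a further step of the class is taken up, the barrier in the conductor-like model of acetonitrile plus 0.6 kcal/mol serves as the estimate of the one in the SMD model of acetonitrile; that estimate has a margin of 0.2 kcal/mol (so far does the span reach from its median); the margin tells how well the one model's barrier can stand in for the other's, nothing on either model's accuracy.

Carried out on this step, the rule gives 12.8 kcal/mol plus 0.6 kcal/mol, that is 13.4 kcal/mol; the barrier computed in the SMD model of acetonitrile is 13.5 kcal/mol, a distance of 0.1 kcal/mol, inside the margin; the barrier in the conductor-like model of acetonitrile, left as it is, lies 0.7 kcal/mol from the value computed in the SMD model of acetonitrile.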